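A: The bonds to break in `FC(F)(F)c1ccc(-[c:3]2[n:6][n:8][n:9](-c3ccccc3)[n:5]2)cc1>>FC(F)(F)c1ccc([C:3]#[N+:5][N-:9]c2ccccc2)cc1.[N:6]#[N:8]` are C3-N6 and N9-N8. Both are ring bonds, and no new bond forms between atoms that start apart.

B: Which ring is that, as drawn?

A: A tetrazole, a five-membered ring of one carbon and four nitrogens. C3 carries a phenyl ring with a trifluoromethyl group at its para position, and N9 carries a plain phenyl group. C3 is joined to N6 and N5; N9 is joined to N8 and N5.

B: So N5 stands between the two substituted ring atoms, and N6 and N8 form the opposite edge. What leaves?

A: N6 and N8, which are already bonded to each other. Cutting C3-N6 and N9-N8 takes that pair out of the ring as dinitrogen, where N8-N6 is drawn as a triple bond.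

B: And what stays behind?

A: An open chain of three atoms, C3, N5 and N9, with an aryl group at each end: `FC(F)(F)c1ccc([C:3]#[N+:5][N-:9]c2ccccc2)cc1`. C3-N5 is drawn there as a triple bond, N5 bears a formal plus charge and N9 a formal minus charge, and the molecule is neutral overall.

B: Let me count the ring bonds, then. Five at the start, two of them cut, and three surviving: C3-N5, N8-N6 and the link between N5 and N9?

A: Yes. One ring gives two molecules, a nitrile imine and dinitrogen, and both aryl groups stay on the atoms that carried them in the ring.

B: What does it cost to reach the saddle point between those two ends?

A: No structure was relaxed in a solvent: each number there rests on single points at the gas-phase geometries and is set against the gas phase; energies are electronic, at B3LYP-D3(BJ)/def2-SVP, the barrier counted from the minimum at the reactant end of the path; 0.5 kcal/mol or less counts as about the same. For this loss of dinitrogen, the calculation finds a barrier of 39.0 kcal/mol in the gas phase.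

B: With the conductor-like model, acetonitrile raises the barrier by 1.3 kcal/mol; toluene raises it by 0.8 kcal/mol.

A: With SMD, acetonitrile raises the barrier by 2.3 kcal/mol; toluene raises it by 1.7 kcal/mol.

B: Between the conductor-like model and SMD the barrier differs most for acetonitrile: by 1.0 kcal/mol, SMD's being the higher.

A: By charge is meant the IAO charge.

B: The labelled atoms are the five ring atoms C3, N5, N6, N8 and N9, at which C3-N6 and N9-N8 break, and C3-N5 and N8-N6 are the two triple bonds of the products.

A: The labelled atoms bear 0.55 e less charge, whatever its sign, at the transition state than at the reactant end of the path. Of every 100 steps computed alike whose labelled atoms bear over 0.10 e less charge, signs aside, at the transition state, acetonitrile in the conductor-like model lowers the barrier in 31, leaves it about the same in 35 and raises it in 34: this step is one of the 34 with the higher barrier; in SMD acetonitrile raises this step's barrier.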